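What is the barrier of this step, and how does its number change with the level of theory?

The step is `CC(C)/[CH:9]=[N+:3]1\CCC(=O)[N-:5]1.C[CH:1]=[O:2]>>CC(C)[C@@H:9]1[N:3]2CCC(=O)[N:5]2[O:2][C@@H:1]1C`. On the left, C9 carries an isopropyl group and a hydrogen and is double-bonded to N3, the positively charged ring nitrogen. N3 is bonded to N5, which bears the negative charge and a ring carbonyl group. The ring that holds both nitrogens has five members. In the other reactant, C1 carries a methyl group and a hydrogen and is double-bonded to O2. Two bonds form, C9-C1 and N5-O2. C9-N3 drops to a single bond, and C1-O2 drops to a single bond. A new ring closes through C9, N3, N5, O2 and C1.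

The step drawn here, read from left to right, is a 1,3-dipolar cycloaddition of an azomethine imine to a carbonyl group. This way round is one of two ways in which these two partners could add; calculation alone does not settle which way such partners take in an experiment.

The transition state is endo: the methyl group on C1 points to the side of N3. How high does this saddle point stand above the two separated molecules? What becomes of that number when the same structures are taken to other levels? And where does the step lead?

The level is ωB97M-V/def2-TZVP//B3LYP-D3(BJ)/def2-SVP in the gas phase, the energies are given in electronic energy and a barrier is counted from the separated molecules, unless something else is named. The calculation gives the step a 22.9 kcal/mol barrier above the separated molecules, in electronic energy at ωB97M-V/def2-TZVP//B3LYP-D3(BJ)/def2-SVP in the gas phase.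

Three further levels stand beside it. Keeping the structures of the saddle point and of the minima on both sides as B3LYP-D3(BJ)/def2-SVP gave them, the barrier in electronic energy above the separated molecules in the gas phase is 19.3 kcal/mol at B3LYP-D3(BJ)/def2-SVP, 21.2 kcal/mol at PBE0-D3(BJ)/def2-TZVP, 24.3 kcal/mol at ωB97X-D/def2-TZVP and 22.9 kcal/mol at ωB97M-V/def2-TZVP.

Two shifts are counted against the level that produced the geometries. In the first, from B3LYP-D3(BJ)/def2-SVP to PBE0-D3(BJ)/def2-TZVP//B3LYP-D3(BJ)/def2-SVP the barrier, counted from the separated molecules, rises by 1.9 kcal/mol; both barriers are in electronic energy in the gas phase. In the second, from B3LYP-D3(BJ)/def2-SVP to ωB97X-D/def2-TZVP//B3LYP-D3(BJ)/def2-SVP the barrier, counted from the separated molecules, rises by 5.0 kcal/mol; both barriers are in electronic energy in the gas phase.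

The last question is where the step leads. The step has a reaction energy that comes to 20.0 kcal/mol between the minima at the two ends of the path, in electronic energy at ωB97M-V/def2-TZVP//B3LYP-D3(BJ)/def2-SVP in the gas phase. The calculation also finds a reaction energy that comes to 26.6 kcal/mol between the minima at the two ends of the path, in electronic energy at B3LYP-D3(BJ)/def2-SVP in the gas phase.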